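Student: How much does the barrier of this ring closure move when I change the level of theory?

Tutor: Begin with the bonds. In `CC1(O)N[N:7](C)[CH:5]=[CH:3]1` the nitrogen N7 carries a methyl group and is bonded to C5, and C5 is joined to C3 by a double bond. One bond has to be made, N7-C3, a new bond between two atoms that both sit next to C5. The other bond to watch is C5-C3, which drops to a single bond. Nothing is broken outright. The product is `C[C@]1(O)N[N@+:7]2(C)[CH-:5][C@H:3]12`: N7 now bears a formal positive charge, and C5 is left with a formal negative charge. At the saddle point the reacting atoms N7, C5 and C3 form a ring of three atoms.

Now the energies need a convention. Throughout, the level is B3LYP-D3(BJ)/def2-SVP in the gas phase and the energies are given in electronic energy, unless something else is named; a barrier is counted from the minimum at the reactant end of the path. The saddle point and the minima on both sides of it were optimised at that level, and the three remaining levels are single points on those structures.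

Two things are open. How does the barrier respond to each change of level? And how high is the barrier in each case?

Take the shifts in turn, starting with the closest relative of the geometry's own level. Here going from B3LYP-D3(BJ)/def2-SVP to B3LYP/def2-SVP//B3LYP-D3(BJ)/def2-SVP, in electronic energy in the gas phase, moves the barrier, counted from the minimum at the reactant end of the path, by 0.1 kcal/mol, which counts as about the same. Next comes a level with another name and another basis set, and going from B3LYP-D3(BJ)/def2-SVP to M06-2X/def2-TZVP//B3LYP-D3(BJ)/def2-SVP, in electronic energy in the gas phase, moves the barrier, counted from the minimum at the reactant end of the path, by 0.8 kcal/mol, which counts as about the same. For the third, going from B3LYP-D3(BJ)/def2-SVP to ωB97M-V/def2-TZVP//B3LYP-D3(BJ)/def2-SVP, in electronic energy in the gas phase, moves the barrier, counted from the minimum at the reactant end of the path, by 0.1 kcal/mol, which counts as about the same.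

With the shifts in hand, we can turn to the barriers themselves, in the same order of levels. In full, with the saddle point and the minima on both sides kept as optimised at B3LYP-D3(BJ)/def2-SVP, the barrier in electronic energy above the minimum at the reactant end of the path in the gas phase comes to 93.9 kcal/mol at B3LYP-D3(BJ)/def2-SVP, 94.1 kcal/mol at B3LYP/def2-SVP, 94.7 kcal/mol at M06-2X/def2-TZVP and 94.0 kcal/mol at ωB97M-V/def2-TZVP.

The reaction energies run through the same list. The geometry's own level yields a reaction energy in electronic energy between the minima at the two ends of the path at B3LYP-D3(BJ)/def2-SVP in the gas phase that comes to 78.8 kcal/mol. The single points on the two end minima then supply a reaction energy in electronic energy between the minima at the two ends of the path at B3LYP/def2-SVP//B3LYP-D3(BJ)/def2-SVP in the gas phase that comes to 79.1 kcal/mol. After that we find a reaction energy in electronic energy between the minima at the two ends of the path at M06-2X/def2-TZVP//B3LYP-D3(BJ)/def2-SVP in the gas phase that comes to 74.7 kcal/mol. The list closes with a reaction energy in electronic energy between the minima at the two ends of the path at ωB97M-V/def2-TZVP//B3LYP-D3(BJ)/def2-SVP in the gas phase that comes to 75.9 kcal/mol.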